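A: Groups next to the reacting atoms, from the drawing: `C(CC(c1[c:6]c(c(-c2cnccc2)cc1)OC[CH:5]=[CH2:1])(C)C)CCCC>>C(c1[c:6]2[C@@H:5](COc2c(-c2cnccc2)cc1)[CH2:1])(C)(C)CCCCCC`. On the left, C6 is a ring carbon with an open valence. One neighbour bears the oxygen of the allyl group, and the other bears the tertiary alkyl group. The pyridine ring sits on the carbon beyond the oxygen-bearing one.

B: And the allyl group?

A: The oxygen carries a methylene, then C5, then the terminal C1. On the right, C6 is bonded to C5, and the open valence sits on C1.

B: Which bonds change, then?

A: C5-C6 forms, and C1-C5 drops to a single bond. The reaction is a five-membered ring closure by an aryl radical on an allyl group.

B: Two questions on the transition state. How close are C5 and C6 there, and how much of the double-bond length has C1-C5 given up?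

A: The optimised structure shows a C5-C6 length of 2.30 Å at the saddle point and a C1-C5 distance of 1.35 Å in the transition state.

B: What are the same bonds on either side of it?

A: The reactant has a C1-C5 separation of 1.32 Å in the path's first minimum. The product has a C5-C6 length of 1.53 Å at the path's product end and a C1-C5 distance of 1.49 Å at the path's end.

B: How large is the barrier, and where does the product lie?

A: For every energy we use the setting: gas-phase free energy (298 K, 1 atm, Grimme's treatment of low modes), with barriers measured from the reactant-side minimum. Both geometries and energies were computed with a neural network potential named OrbMol v2. The step has a barrier that comes to 4.8 kcal/mol. The path started from a single initial conformer.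

B: And the product?

A: The computation returns a reaction energy of -28.0 kcal/mol from the first minimum to the last. The potential was trained to match ωB97M-V with def2-TZVPD.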